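`C[N:9]([C:5](c1cccnc1)=[O:2])[Si:6](C)(C)C`

Si6-O2 forms and Si6-N9 breaks in the reaction as drawn, `C[N:9]([C:5](c1cccnc1)=[O:2])[Si:6](C)(C)C>>C/[N:9]=[C:5](\c1cccnc1)[O:2][Si:6](C)(C)C`. The step drawn here, read from left to right, is a 1,3-shift of a silyl group from nitrogen to oxygen.

On the left stands an amide with no hydrogen on its nitrogen. N9 has three partners: a methyl group, the trimethylsilyl group through Si6, and the carbonyl carbon C5. C5 is double-bonded to O2, which has no other partner. The third partner of C5 is a pyridine ring, and one ring carbon lies between the ring nitrogen and the ring carbon that bears C5.

On the right stands a silyl imidate, an isomer of the amide. O2 now has two partners, C5 and Si6, and Si6 also bears three methyl groups. N9 has two partners, the methyl group and C5. N9-C5 rises to a double bond, and C5-O2 drops to a single bond. C5 is bonded to N9, O2 and the pyridine ring.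

A reaction energy is the difference between the reactant and the product, each at its lowest located minimum; one set of geometries, optimised at B3LYP-D3(BJ)/def2-SVP, serves both levels; the energies are electronic, in the gas phase. For this step the calculation gives a reaction energy of 3.4 kcal/mol at B3LYP-D3(BJ)/def2-SVP and of 1.8 kcal/mol at B3LYP-D3(BJ)/def2-TZVP; that is a shift of -1.6 kcal/mol. Over 198 counted steps of this class, the median shift is -1.7 kcal/mol, with eight of ten between -2.3 kcal/mol and -1.5 kcal/mol; among those counted, this step lies inside that span. For a further step of this class, take 1.7 kcal/mol off its reaction energy at B3LYP-D3(BJ)/def2-SVP to estimate the one at B3LYP-D3(BJ)/def2-TZVP, usually to within 0.6 kcal/mol, as far as that span reaches from the median; the margin tells how well the one level can stand in for the other in this class, not how accurate either is. Applied to this step, the rule turns 3.4 kcal/mol into 1.7 kcal/mol (less 1.7 kcal/mol); the value computed at B3LYP-D3(BJ)/def2-TZVP is 1.8 kcal/mol, 0.1 kcal/mol away, inside the margin.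

How often such an estimate holds was counted on some computed cases of the class; for further cases it may hold less often.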